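In `C1CC1/[CH:9]=[S+:3]/[O-:8].C[C:2]#[C:7]Br>>C[C:2]1=[C:7](Br)[O:8][S:3][C@H:9]1C1CC1`, C9 carries one hydrogen and a cyclopropyl group, and a double bond joins it to S3. S3 in turn bears O8, and the drawing places a formal positive charge on S3 and a formal negative charge on O8. The atoms C9, S3 and O8 thus form a chain with a carbon at one end and an oxygen at the other. The second partner is a short alkyne: C2 and C7 are joined by a triple bond, C2 bears a methyl group and C7 bears bromine. The two ends of the chain are the atoms that can reach the two alkyne carbons, and the product shows which end goes where. C9 is bonded to C2, the carbon with the methyl group, and O8 is bonded to C7, the carbon with the bromine. So C9-C2 and O8-C7 are the two new bonds, and both belong to the same step. C9-S3 drops to a single bond. C2-C7 drops from a triple to a double bond. S3 and O8 remain bonded, drawn with a single line on both sides, and both formal charges are gone from the product. The chain supplies three ring atoms and the alkyne supplies two, so the product is a five-membered ring running from C9 through S3, O8, C7 and C2 back to C9. The drawing shows no hydrogen moving: the one on C9 stays there, beside the intact three-membered ring of the cyclopropyl group. C9 now bears four different groups, so it is a stereocentre, and the product is drawn with one configuration there. At the saddle point the reacting atoms C2, C7, O8, S3 and C9 form a ring of five atoms.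

Each number in a solvent rests on single points at the gas-phase geometries, in electronic energy at B3LYP-D3(BJ)/def2-SVP, and is set against the gas phase; the barrier is counted from the complex of the two partners; up to 0.5 kcal/mol counts as about the same. The calculation finds a barrier of 20.0 kcal/mol in the gas phase for this step. For acetonitrile, the conductor-like model raises the barrier by 0.4 kcal/mol; SMD raises it by 0.3 kcal/mol: both count as about the same as in the gas phase. For toluene, the conductor-like model raises the barrier by 0.3 kcal/mol; SMD raises it by 0.4 kcal/mol: both count as about the same as in the gas phase. Between the two solvents in the conductor-like model the barrier differs by 0.1 kcal/mol, which counts as about the same. The charges are IAO charges. The labelled atoms are C2 and C7 of the alkyne and C9, S3 and O8 of the other partner, and at them C9-C2 and O8-C7 form, C9-S3 drops to a single bond and C2-C7 drops from a triple to a double bond. Signs aside, the labelled atoms bear 0.45 e less charge at the transition state than at the reactant end of the path. Take 100 steps computed alike whose labelled atoms bear over 0.10 e less charge, signs aside, at the transition state: acetonitrile in the conductor-like model lowers the barrier in 30 of them, leaves it about the same in 35 and raises it in 35; this step is among the 35 with about the same barrier; in SMD acetonitrile leaves this step's barrier about the same. This step's gas-phase barrier is better taken from ωB97M-V/def2-TZVP, which on the same geometries gives 27.3 kcal/mol.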